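The ring in which the bonds change, in the step `C1CO[B:8]([CH2:6][CH:7]=[CH2:9])O1.FC(F)(F)[CH:3]=[O:5]>>FC(F)(F)[C@@H:3]([CH2:9][CH:7]=[CH2:6])[O:5][B:8]1OCCO1`, holds six atoms at the saddle point: B8, C6, C7, C9, C3 and O5. The step drawn here, read from left to right, is an allylboration of an aldehyde. On the left stands `[CH2:9]=[CH:7][CH2:6][B:8]1OCCO1`, in which B8 belongs to a five-membered ring with two oxygen atoms and two methylene carbons. Outside that ring B8 carries an allyl group through its methylene carbon C6; C7 is the middle carbon, bearing one hydrogen, and C9 is the terminal methylene carbon, joined to C7 by a double bond. The partner is `[O:5]=[CH:3]C(F)(F)F`, whose carbonyl carbon C3 bears one hydrogen and the trifluoromethyl group and is doubly bonded to O5. C9-C3 forms between the terminal carbon of the allyl group and the carbonyl carbon, B8-O5 forms between boron and the carbonyl oxygen, and C6-B8 breaks. C7-C6 rises to a double bond, C9-C7 drops to a single bond, and O5-C3 drops to a single bond. In the product `[CH2:6]=[CH:7][CH2:9][C@@H:3]([O:5][B:8]1OCCO1)C(F)(F)F`, C3 is a stereocentre bearing hydrogen, the trifluoromethyl group, O5 and C9, and B8 now bears three oxygen atoms. In this class two molecules meet at the saddle point; its barriers here are measured from the separated molecules, at B3LYP-D3(BJ)/def2-SVP, on that level's own geometries and harmonic frequencies, each gas ideal at 1 atm, 298.15 K. This step's numbers are for its boat transition state. To the electronic barrier are added the changes in zero-point energy and thermal enthalpy and the entropy term, which is minus the temperature times the change in entropy. A correction of +17.1 kcal/mol leads from this step's barrier of 2.3 kcal/mol in electronic energy to 19.4 kcal/mol in free energy. At the saddle point the two partners travel and tumble as one body; the free motion that is lost shows in the entropy term, +16.6 kcal/mol by itself. In the 56 steps counted for this class the median correction is +17.2 kcal/mol, four in five from +16.3 kcal/mol to +18.2 kcal/mol; this step's correction lies inside that range. A margin of 1.0 kcal/mol around the electronic barrier plus 17.2 kcal/mol took in at least four in five of these steps: keep it for a further step. Here: 19.5 kcal/mol by the sum, 19.4 kcal/mol by the calculation: 0.1 kcal/mol apart, inside the margin.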